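`O=[N+]([O-])c1cccc([C@@H:5]2[CH2:7][CH:8]=[N:6]2)c1`

Only one bond has to be broken here, C7-C5, and no bond forms between atoms that were apart in the reactant. In the same step C7-C8 rises to a double bond, N6-C5 rises to a double bond, and C8-N6 drops to a single bond. The whole change is written `O=[N+]([O-])c1cccc([C@@H:5]2[CH2:7][CH:8]=[N:6]2)c1>>O=[N+]([O-])c1cccc(/[CH:5]=[N:6]\[CH:8]=[CH2:7])c1`.

The reactant `O=[N+]([O-])c1cccc([C@@H]2CC=N2)c1` holds a four-membered ring of three carbon atoms and one nitrogen atom, attached through a ring carbon to a benzene ring that also carries a nitro group. With the labels in place it reads `O=[N+]([O-])c1cccc([C@@H:5]2[CH2:7][CH:8]=[N:6]2)c1`. C5 is the saturated carbon on nitrogen: it bears one hydrogen and the aryl ring, and it is a stereocentre as drawn. C7 is a methylene carbon with two hydrogens, lying between C5 and C8. C8 bears one hydrogen and is the carbon of the ring's imine unit, with N6 as its nitrogen. N6 has only ring atoms as neighbours. The nitro group stands meta to the benzene carbon that holds C5, with a formal positive charge on its nitrogen and a formal negative charge on one oxygen.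

The product `C=C/N=C\c1cccc([N+](=O)[O-])c1` is an open chain, labelled `O=[N+]([O-])c1cccc(/[CH:5]=[N:6]\[CH:8]=[CH2:7])c1`. The aryl ring and the hydrogen stay on C5, which is now an imine carbon and no longer a stereocentre. N6 links C5 to C8, and the unit around N6 is drawn in the (Z) form, with the aryl ring and C8 on the same side. C8 keeps its one hydrogen, and C7 ends as a methylene end of the chain with its two hydrogens. The nitro group stands in the same meta position in the product.

A card of this reaction's class is counted over 44 reactions that we have computed ourselves, each with a path that joins its two ends; each is, as drawn, a four-electron ring opening of a 1-azetine; all of them are computed here along the path that forms the new carbon-nitrogen double bond in the (Z) form, and start from a 1-azetine with a group at position 4, the saturated carbon on nitrogen. The level is ωB97M-V/def2-TZVP//B3LYP-D3(BJ)/def2-SVP in the gas phase, the energies are electronic, and a barrier counts from the minimum at the reactant end of the path. On the card the middle eight tenths of the barriers run from 35.7 kcal/mol to 42.9 kcal/mol, around a median of 39.2 kcal/mol. With each member left out in turn, the median of the others misses its barrier by 1.9 kcal/mol on the mean and comes within two kcal/mol for 68% of them. The card's estimate for this reaction, made without it, comes to 39.2 kcal/mol. The barrier from the calculation itself is 39.1 kcal/mol. Against the card's middle eight tenths this barrier lies inside the span. At 0.1 kcal/mol too high, the estimate's miss is smaller than the card's mean error of 1.9 kcal/mol. At the saddle point, C7-C5: between 2.13 Å and 2.17 Å in eight of ten of the card's reactions, 2.16 Å by the card's estimate, 2.16 Å in the calculation. Judged by how far the bond changes have come, the transition state is central.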